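In `[H]/N=[CH:6]\[CH2:2][CH2:1][NH:8]N>>[CH2:2]=[CH2:1].[H]/N=[CH:6]\[NH:8]N`, an imine group sits on C6, which bears one hydrogen, and an amino group sits on N8, which also bears one hydrogen. The class of this step gathers steps that start from one molecule, drawn from two public data sets and recomputed at one level, in each of which, as here, a carbon-nitrogen bond forms, a carbon-carbon bond breaks, a carbon-nitrogen bond breaks and a carbon-carbon single bond becomes a double bond. The sorting looks at the changing bonds and at which of them share an atom, at nothing beyond in the molecule; the members hold up to 10 non-hydrogen atoms. The reactant `[H]/N=[CH:6]\[CH2:2][CH2:1][NH:8]N` is an open chain of six non-hydrogen atoms: the imine nitrogen, C6, C2, C1, N8 and the terminal nitrogen of the amino group. C2 and C1 are methylene carbons, each with two hydrogens, and they link the imine carbon C6 to the nitrogen N8. The imine nitrogen carries one hydrogen and the terminal nitrogen carries two. C2-C6 breaks and C1-N8 breaks, which takes both methylene carbons out of the chain. N8-C6 forms in the same step and joins the two nitrogen-bearing pieces that remain. C1-C2 rises to a double bond. At the saddle point C1, C2, C6 and N8 make up a ring of four atoms. On the right stand two molecules: ethene, `[CH2:2]=[CH2:1]`, and `[H]/N=[CH:6]\[NH:8]N`, a chain of four non-hydrogen atoms in which C6 now bears N8 directly. C1 and C2 now bear each other and their hydrogens alone. Both barriers count from the minimum at the reactant end of the path, at B3LYP-D3(BJ)/def2-SVP, with geometries and harmonic frequencies of that level, as an ideal gas at 298.15 K and 1 atm; in this class one molecule passes through the saddle point. A Gibbs free energy of activation adds to the electronic barrier the changes in zero-point energy, thermal enthalpy and, times minus the temperature, entropy. -2.0 kcal/mol: that is the correction of this step, whose barrier is 70.5 kcal/mol in electronic energy and 68.5 kcal/mol in free energy. Four in five of 387 counted steps of the class show a correction from -3.4 kcal/mol to -0.8 kcal/mol, median -1.9 kcal/mol; this step's correction lies inside that range. An estimate for a further step of the class: its electronic barrier with 1.9 kcal/mol taken off, give or take 1.5 kcal/mol; at least four counted steps in five bear that out. What the median correction gives here, 68.6 kcal/mol, misses the computed 68.5 kcal/mol by 0.1 kcal/mol: inside the margin.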